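The forecaster could see the structures and which bonds change. It could see no number of the calculation, neither an energy nor a length.

What is drawn? The reaction is `Cn1nc(CCC)c2c1c([nH]c(n2)-c1cc([cH:4][cH:3][c:8]1OCC)[C@H]1CC[C@H](CC1)C(NO)=O)=O.[CH3:2]>>C1C[C@H](C(=O)NO)CC[C@@H]1C1[CH:4][C@@H:3]([CH3:2])[C:8](OCC)=C(C=1)c1nc2c(n(C)nc2CCC)c([nH]1)=O`. As drawn, the step is an addition of a small carbon radical to a ring carbon of a six-membered aromatic ring.

Which atoms take part? The substrate carries a six-membered aromatic ring with the ethoxy group on C8. The ring atom C3 next to C8 bears a hydrogen, and C4, the next ring atom beyond C3, bears one too. The methyl radical supplies C2, and the new bond is C3-C2. In the product C3 holds the methyl group and its hydrogen, and the unpaired electron is drawn on C4. C4-C3 and C3-C8 belong to the aromatic ring in the reactant, and each turns into a single bond in the product.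

What should the barrier be? The forecaster reasoned that the methyl radical would show only weak polar character. It reasoned that the barrier should depend mainly on the cost of disturbing the aromatic ring and pyramidalising C3. It expected no large preference from the substituents. The forecaster thought the ethoxy group on C8 would neither clearly favour nor disfavour attack at the neighbouring carbon. It mistakenly expected the conjugated pyrimidinone ring to delocalise the spin somewhat, and it wrongly thought the alkyl group sat at a spin-bearing position and so would add a small further help; in fact both groups are meta to C3, while the spin falls on the ortho and para carbons. The forecaster judged that the barrier should come out slightly under that of plain benzene.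

How long should the new bond be at the saddle point? The forecaster expected a strong new sigma bond to outweigh the lost aromatic stabilisation. It expected an early transition state. It reasoned that the forming bond should stay long there, beyond its final single-bond length.

What do the numbers rest on? Barriers count from the isolated molecules, in gas-phase electronic energy. Both energies and geometries are those of a neural network potential named OrbMol v2.

How high is the barrier, then? Methyl addition to the ring comes out with a barrier of 8.5 kcal/mol. The blind forecast of 7.5 kcal/mol for the barrier lies 1.0 kcal/mol under the calculated value. The path was traced from a single starting conformer.

What separates the two sides in energy? This step has a reaction energy of -16.9 kcal/mol, between the separate, relaxed molecules of the two sides.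

How do the ring bonds compare across the reactant, the saddle point and the product? The computed geometries give C4-C3 of length 1.39 Å at the reactant end of the path and C3-C8 measuring 1.39 Å at the start of the path. Beside these stand C4-C3 measuring 1.41 Å at the transition state and C3-C8 measuring 1.42 Å in the transition structure. The third pair is C4-C3 measuring 1.50 Å at the path's product end and C3-C8 measuring 1.50 Å at the product end.

And the new bond? The calculation shows a C3-C2 length of 1.55 Å in the path's last minimum, beside a C3-C2 separation of 2.17 Å in the transition state. The guess of 2.27 Å for C3-C2 is 0.10 Å longer than the calculated value. The potential mimics ωB97M-V with def2-TZVPD. The energy of the separated reactants was raised by four tenths of a kcal/mol, a shift fitted to DFT on like steps.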